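`c1ccc([N+:8](=[CH2:4])[O-:9])cc1.CC[C:6]#[CH:7]>>CC[C:6]1=[CH:7][O:9][N:8](c2ccccc2)[CH2:4]1`

`c1ccc([N+:8](=[CH2:4])[O-:9])cc1.OC[C:6]#[CH:7]>>OC[C:6]1=[CH:7][O:9][N:8](c2ccccc2)[CH2:4]1`

The two reactions shown share their class: either one, taken from left to right as drawn, is a 1,3-dipolar cycloaddition of a nitrone to an alkyne.

Same in both, the ethyl member and the hydroxymethyl member: the left-hand side is two separate molecules. One is the nitrone, with a phenyl ring on N8, the methylene carbon C4 and the oxygen O9. The other is a terminal alkyne, with hydrogen on C7 and the varied group on C6. The right-hand side of each is one molecule with a ring of five atoms, running N8, O9, C7, C6, C4 and back to N8.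

New on the right: C4-C6 forms, and O9-C7 forms. C4-N8 drops to a single bond. C6-C7 drops to a double bond, now inside the ring. The formal charges drawn on N8 and O9 are gone on the right.

The one change between the members is the group on C6: ethyl in the ethyl member, hydroxymethyl in the hydroxymethyl member. On both sides it is bonded directly to C6, an atom whose bonds change: an alkyne carbon on the left, a ring carbon on the right. The hydroxyl oxygen of the hydroxymethyl member stands two bonds from C6, the position of the terminal methyl carbon in the ethyl member.

What is compared throughout is the electronic reaction energy in the gas phase; two reaction energies within 1.0 kcal/mol of each other are too close to call; otherwise the more negative one is named as the lower; the four numbers rest on the structures optimised at B3LYP-D3(BJ)/def2-SVP; either member's reaction energy is a difference between the separate, relaxed molecules of the two sides: right-hand side less left-hand side.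

The reaction energies at B3LYP/def2-SVP are -48.0 kcal/mol (the ethyl member) and -51.3 kcal/mol (the hydroxymethyl member); the difference comes to 3.3 kcal/mol, and the lower value belongs to the hydroxymethyl member.

For the reaction energy at B3LYP-D3(BJ)/def2-SVP the calculation returns -53.5 kcal/mol for the ethyl member and -56.5 kcal/mol for the hydroxymethyl member, so that the hydroxymethyl member lies 3.0 kcal/mol lower.

The difference, the hydroxymethyl member's reaction energy less the ethyl member's, is what a formal exchange would cost or give: the hydroxymethyl member's reaction forwards together with the ethyl member's backwards.

As the level changes, the ethyl member's reaction energy shifts by -5.5 kcal/mol, the hydroxymethyl member's by -5.2 kcal/mol; the difference between the two changes by 0.3 kcal/mol, from -3.3 kcal/mol to -3.0 kcal/mol.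

For 482 counted pairs from 461 reactions of the class, a reaction energy shifts by 6.6 kcal/mol in the median, a difference by 0.6 kcal/mol (sizes only); eight in ten differences change by 1.2 kcal/mol at most; a lower member can be named at B3LYP/def2-SVP in 345 pairs: at B3LYP-D3(BJ)/def2-SVP the same member is lower in 291, the other in 1, and the call is too close in 53; this pair is one of the pairs counted for the class.

For one more pair from the class, estimate the difference at B3LYP-D3(BJ)/def2-SVP by the one at B3LYP/def2-SVP; eight times out of ten the two lie within 1.2 kcal/mol; of the 345 ranked pairs the ranking survives in 291; one reaction energy alone shifts by 6.6 kcal/mol in the median, at least double the 0.6 kcal/mol of a difference; the counts compare one setting with the other and give no verdict on either level.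

Held against that rule, this pair's difference changes by 0.3 kcal/mol, within the rule's 1.2 kcal/mol; the ranking is the same both times: the hydroxymethyl member lies lower at B3LYP/def2-SVP and at B3LYP-D3(BJ)/def2-SVP.

How often such an estimate holds was counted on some computed cases of the class; for further cases it may hold less often.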